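`O=[C:4]=[CH:3]F.CC(Cl)=[C:9]=[O:6]`

Two bonds have to be made and none broken outright: C3-C9 forms, C4-O6 forms, C3-C4 drops to a single bond, and C9-O6 drops to a single bond. The whole change, as drawn, is `O=[C:4]=[CH:3]F.CC(Cl)=[C:9]=[O:6]>>C/C(Cl)=[C:9]1/[C@H:3](F)[C:4](=O)[O:6]1`. One molecule is fluoroketene, `O=[C:4]=[CH:3]F`. Its central carbon is C4, doubly bonded to an unlabelled oxygen and to C3, and C3 carries the fluorine and one hydrogen. The fluorine therefore sits directly on a reacting atom, whereas C4 bears nothing apart from its oxygen and C3. The other molecule is chloro(methyl)ketene, `CC(Cl)=[C:9]=[O:6]`. Its central carbon is C9, doubly bonded to O6 and to an unlabelled carbon. That unlabelled carbon carries the chlorine and the methyl group, so both of these groups stand next to C9 and neither stands on it.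

The product, `C/C(Cl)=[C:9]1/[C@H:3](F)[C:4](=O)[O:6]1`, contains a four-membered ring of three carbons and one oxygen. Going round this ring, the atoms are C9, C3, C4 and O6, and O6 is bonded back to C9. The fluorine remains on C3, which also keeps its hydrogen and is a stereocentre in the structure as drawn. C4 is a carbonyl carbon in the ring, and the oxygen it brought with it stands outside the ring as the carbonyl oxygen. O6, formerly a terminal oxygen, is the ring oxygen. The unlabelled carbon with the chlorine and the methyl group stands outside the ring too, joined to C9 by a double bond. The drawn structure also fixes the geometry of that double bond.

As drawn, this reaction is a [2+2] cycloaddition of two ketenes to a 4-alkylidene beta-lactone (the diketene type); a card of that class is counted over 44 such reactions that we have computed ourselves, each with a path that joins its two ends; all of them pair ketene or a monosubstituted ketene with a disubstituted ketene, and have 8 to 10 non-hydrogen atoms in all. At ωB97M-V/def2-TZVP//B3LYP-D3(BJ)/def2-SVP in the gas phase, all energies are electronic; a barrier counts from the separated molecules. The card's barriers have a median of 15.7 kcal/mol; eight of ten lie between 9.5 kcal/mol and 20.2 kcal/mol. The card's test on itself: each member is left out in turn and given the median of the others; the mean absolute error is 3.5 kcal/mol, and 43% of the estimates lie within two kcal/mol. For this reaction the estimate, the median of the other members, is 15.9 kcal/mol. Calculated, the barrier is 11.2 kcal/mol. This barrier lies inside the span in which eight of ten of the card's barriers lie. The estimate came out 4.7 kcal/mol too high, a miss larger than the card's mean error of 3.5 kcal/mol. At the saddle point, for C3-C9 the card's middle eight tenths run from 1.63 Å to 2.05 Å, the card's estimate is 1.91 Å, the calculated length 2.00 Å; for C4-O6 the card's middle eight tenths run from 2.18 Å to 2.51 Å, the card's estimate is 2.42 Å, the calculated length 2.39 Å. The saddle point is early, judged by how far the bond changes have come.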